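Let us start with the molecule as it is drawn, `C[C:3](N/[C:5](C)=[CH:6]/O)=[O:9]`. C3 is a carbonyl carbon: it carries a methyl group, the doubly bonded oxygen O9, and the nitrogen. That same nitrogen is bonded to C5, which bears a methyl group of its own and is doubly bonded to C6. C6 holds one hydrogen and a hydroxyl group. Now look at the product, `C[C@:3]12N[C@@:5]1(C)[C@H:6](O)[O:9]2`. Which bonds are new? C3-C5 forms and C6-O9 forms. The double bond C5-C6 drops to a single bond, and the carbonyl bond C3-O9 drops to a single bond as well. C3, the nitrogen and C5 now make a ring of three atoms, while C3, C5, C6 and O9 make a ring of four atoms. The reacting atoms form that same ring of four at the transition state.

What would you expect from these structures alone? A forecaster who saw no number reasoned that two small rings are made and that the conjugation of both the amide and the enol would be given up. It expected the product to lie high above the reactant and guessed its barrier from that. The forecaster argued that C3 and C5 should sit close from the start, being joined through the nitrogen. It thought that the hydroxyl group on C6 would push electron density onto C5 and make it the nucleophilic partner for C3. It therefore expected C3-C5 to change before C6-O9, with a second stage in which O9 would swing in and close the larger ring. The forecaster reasoned that a product so high in energy should have a late transition state.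

Now walk along the path with me. Two conventions come in here: barriers are counted from the minimum at the reactant end of the path; unless something else is named they are given in electronic energy, in the gas phase, at B3LYP-D3(BJ)/def2-SVP, and the bond orders are of Wiberg's kind, in the IAO basis.

Where do the two pairs of atoms stand on the way up? Watch the two distances: 23% into the stretch of the path in which the bonds change, the electronic energy at B3LYP-D3(BJ)/def2-SVP in the gas phase stands at 70.1 kcal/mol above the minimum at the reactant end of the path; C3-C5 is 1.81 Å long (bond order 0.28), C6-O9 is 2.25 Å long (0.10).

How high is the top? The calculation gives a barrier of 79.7 kcal/mol in electronic energy above the minimum at the reactant end of the path at B3LYP-D3(BJ)/def2-SVP in the gas phase. Beside it stands a barrier of 75.0 kcal/mol in electronic energy above the minimum at the reactant end of the path at ωB97M-V/def2-TZVP//B3LYP-D3(BJ)/def2-SVP in the gas phase. On the height, the blind forecast of 58.0 kcal/mol for the barrier in electronic energy above the minimum at the reactant end of the path at B3LYP-D3(BJ)/def2-SVP in the gas phase came out 21.7 kcal/mol too low.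

Where on the path is that top? Here the transition state lies at 42% of the stretch of the path in which the bonds change. On its position, the blind forecast that the transition state would be late does not hold: judged by how far the bond changes have come, the transition state is central.

And what of the two new bonds at that point? The calculation says that C3-C5 is further along than C6-O9 at the transition state. Along the path, C3-C5 reaches half of its change at 35% of the stretch of the path in which the bonds change, and C6-O9 reaches half of its change at 54% of that stretch. On the sequence, the blind forecast that C3-C5 would change before C6-O9 along the path has the numbers leaning for it: they put C3-C5 ahead, though not by enough on every measure for a firm call.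

Now go past the top and look at the same two distances once again, on the product side: 76% into the stretch of the path in which the bonds change, the electronic energy at B3LYP-D3(BJ)/def2-SVP in the gas phase stands at 64.5 kcal/mol above the minimum at the reactant end of the path; C3-C5 is 1.49 Å long (bond order 0.91), C6-O9 is 1.83 Å long (0.68).

Is there a pause anywhere between the two closures? On the shape of the path, the blind forecast that the path would run in two stages does not hold: the path runs in one stage.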